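`Cl[C:2]([CH:10]=[C:6]=[O:5])=[O:4].C1COC([CH:1]=[O:3])O1>>Cl[C:2]1=[CH:10][C:6](=[O:5])[O:3][C@@H:1](C2OCCO2)[O:4]1`

`c1ccc([C:2]([CH:10]=[C:6]=[O:5])=[O:4])cc1.C1COC([CH:1]=[O:3])O1>>c1ccc([C:2]2=[CH:10][C:6](=[O:5])[O:3][C@@H:1](C3OCCO3)[O:4]2)cc1`

Taken from left to right as drawn, the one reaction is a [4+2] cycloaddition of an alpha-oxoketene with a carbonyl compound to a 1,3-dioxin-4-one and so is the other.

Same in both reactions: the aldehyde `[O:3]=[CH:1]C1OCCO1`, with C1 double-bonded to O3 and a dioxolane ring on C1, and the oxoketene chain, where C2 carries the carbonyl oxygen O4 and is joined through C10 to the ketene carbon C6 with its O5. Left-hand side, then, two molecules: that aldehyde plus `Cl[C:2]([CH:10]=[C:6]=[O:5])=[O:4]` for the chloro member, that aldehyde plus `c1ccc([C:2]([CH:10]=[C:6]=[O:5])=[O:4])cc1` for the phenyl member. Right-hand side, one molecule: `Cl[C:2]1=[CH:10][C:6](=[O:5])[O:3][C@@H:1](C2OCCO2)[O:4]1` for the chloro member, `c1ccc([C:2]2=[CH:10][C:6](=[O:5])[O:3][C@@H:1](C3OCCO3)[O:4]2)cc1` for the phenyl member. Each product carries a new six-membered ring. Going round it: C2, C10, C6, O3, C1, O4. Two new bonds form in both reactions, O4-C1 and C6-O3, and they tie the two molecules of the left-hand side to each other. Every pair of atoms bonded on the left is still bonded on the right, so what is gone is double bonds: O4-C2, C10-C6 and C1-O3 each drop to a single bond. C2-C10 rises to a double bond. The one group that changes: a chlorine atom in the chloro member, a phenyl ring in the phenyl member. On both sides of the arrow that group is bonded directly to C2. C2 is an atom whose bonds change, and it stands next to O4, one end of the new O4-C1 bond.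

Two reaction energies within 1.0 kcal/mol of each other are too close to call; otherwise the more negative one is named as the lower; neither the kind of energy nor the medium changes: each number is an electronic reaction energy in the gas phase; the four numbers rest on the structures optimised at B3LYP-D3(BJ)/def2-SVP; a reaction energy is, for both members, the difference between the separate, relaxed molecules of the two sides, left-hand side subtracted from right-hand side.

At B3LYP/def2-SVP the reaction energy of the chloro member is -20.0 kcal/mol and that of the phenyl member -30.8 kcal/mol; the difference comes to 10.8 kcal/mol, and the lower value belongs to the phenyl member.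

Taken at B3LYP-D3(BJ)/def2-SVP, the reaction energy is -25.3 kcal/mol in the chloro member's case and -38.5 kcal/mol in the phenyl member's; the phenyl member's reaction energy is the lower of the two, by 13.2 kcal/mol.

Run the phenyl member's reaction forwards and the chloro member's backwards, on paper: the energy of that exchange is the phenyl member's reaction energy less the chloro member's.

On going from B3LYP/def2-SVP to B3LYP-D3(BJ)/def2-SVP the reaction energy of the chloro member shifts by -5.3 kcal/mol, the one of the phenyl member by -7.7 kcal/mol; that takes the difference from -10.8 kcal/mol to -13.2 kcal/mol: a change of 2.4 kcal/mol.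

For 824 pairs from 468 reactions of the class, a reaction energy shifts by 5.6 kcal/mol in the median, a difference by 0.5 kcal/mol (sizes only); eight in ten differences change by 1.1 kcal/mol at most; for the 568 pairs that can be ranked at B3LYP/def2-SVP, the ranking at B3LYP-D3(BJ)/def2-SVP is the same in 499, reversed in 1 and too close to call in 68; that count includes this pair.

If the pair is a new one of this class, the difference at B3LYP-D3(BJ)/def2-SVP can be put equal to the one at B3LYP/def2-SVP, a rule that is off by 1.1 kcal/mol or less eight times out of ten; of the 568 ranked pairs the ranking survives in 499; for a single reaction energy the median shift is 5.6 kcal/mol, two times the difference's 0.5 kcal/mol or more; what is measured is the change of level, not the error of either level.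

In this pair the difference changes by 2.4 kcal/mol, outside the rule's 1.1 kcal/mol; and the phenyl member keeps the lower reaction energy from B3LYP/def2-SVP to B3LYP-D3(BJ)/def2-SVP.

How often such an estimate holds was counted on some computed cases of the class; for further cases it may hold less often.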